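Which bonds have to be made and broken in `CO[c:1]1o[cH:4][cH:8][cH:3]1.C[N:5]=[O:2]>>CO[C@:1]12O[C@H:4]([CH:8]=[CH:3]1)[N:5](C)[O:2]2`, and how high is the barrier?

Two bonds have to be made, C4-N5 and C1-O2, and what gives way is the multiple bonding in N5-O2, C4-C8 and C3-C1. As drawn, from left to right, this step is a hetero-Diels-Alder reaction of a diene with a heterodienophile.

The diene is `CO[c:1]1[cH:3][cH:8][cH:4]o1`, a furan: a five-membered ring of one oxygen and four carbons, running C1, C3, C8, C4 and back to the oxygen. C1 and C4 are the two carbons joined to the ring oxygen, and they are the ends of the diene. C1 carries a methoxy group and C4 carries a hydrogen, as do C3 and C8. The heterodienophile is `C[N:5]=[O:2]`, nitrosomethane, with a double bond between N5 and O2 and a methyl group on N5. O2 bears nothing else.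

Now read the change across the arrow. C4 takes N5 and C1 takes O2: the end of the diene with the methoxy group meets the oxygen of the heterodienophile, and the end with the hydrogen meets its nitrogen. C4-C8 drops to a single bond, and C3-C1 drops to a single bond. C8-C3 rises to a double bond. N5-O2 drops to a single bond.

The product has a new ring through C1, C3, C8, C4, N5 and O2, and the old ring oxygen stands as a bridge between C1 and C4. C1 now bears the methoxy group, the bridging oxygen, C3 and O2; C4 bears its hydrogen, the bridging oxygen, C8 and N5.

Both barriers are electronic energies in the gas phase, counted from the separated molecules, on geometries from B3LYP-D3(BJ)/def2-SVP. From B3LYP/def2-SVP to B3LYP-D3(BJ)/def2-SVP this step's barrier goes from 10.8 kcal/mol to 4.8 kcal/mol: by -6.0 kcal/mol. Eight of ten of the 638 steps of its class computed alike show a move between -8.9 kcal/mol and -6.0 kcal/mol, with a median of -7.2 kcal/mol: this step lies at the upper edge of that span. In eight of ten or more of these steps the class's median, added to the barrier at B3LYP/def2-SVP, gave the barrier at B3LYP-D3(BJ)/def2-SVP to within 1.7 kcal/mol: on a next step of the class computed alike allow for that much. Tried on this step: 3.6 kcal/mol expected, 4.8 kcal/mol found at B3LYP-D3(BJ)/def2-SVP: off by 1.2 kcal/mol, inside the allowance.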